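What could be known before any number existed? The forecaster saw the reactant `c1cc(/[CH:7]=[CH:9]/[CH2:2][O:6][CH:4]=[CH2:1])co1` and the product `c1cc([C@H:7]([CH2:1][CH:4]=[O:6])[CH:9]=[CH2:2])co1`, the bonds that change, and the chair ring of six reacting atoms at the transition state. It saw no energy, no length and no bond order. From the drawings alone anyone can read this: C1-C7 forms and O6-C2 breaks. C4 ends as the carbon of an aldehyde. C7 carries the furan ring and becomes a stereocentre.

How high would the barrier be? The forecaster reasoned that the furan ring is conjugated with the alkene at C7 in the reactant. It expected that conjugation to be lost as the new bond arrives at C7, and it expected the barrier to be pushed up somewhat by this. It also thought that the ring oxygen should make the cleavage at its carbon cheaper, and that the aldehyde being made would pull the reaction along. The forecaster concluded that the barrier should lie in the range it thought typical of such rearrangements, nudged upward.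

What would the saddle point look like? The forecaster argued that the furan ring could support radical or cationic character at C7. It therefore expected the breaking bond to be stretched while the forming bond would still be long. The forecaster judged that making and breaking would each be about midway, and its guess for the transition state was central.

Now to the geometry, which has to be known before anything else is weighed. The new bond has a span to close, and the optimised saddle point has C1-C7 at 2.39 Å at the transition state, against C1-C7 at 1.55 Å at the product end of the path. On this distance, the blind forecast of 2.35 Å for C1-C7 at the transition state was 0.04 Å too short, which counts as a hit. The second distance to ask about is that of the ether bond. It starts from O6-C2 at 1.42 Å at the reactant end of the path, and at the top of the path the calculation finds O6-C2 at 2.01 Å at the transition state. The forecast of 1.95 Å for O6-C2 was 0.06 Å too short, which counts as a hit.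

Lengths alone do not say how far a bond has come; a measure of bonding is needed. To fix the terms: by bond order is meant the Wiberg bond order in the IAO basis, by charge the IAO charge, at B3LYP-D3(BJ)/def2-SVP. On that measure the saddle point shows a C1-C7 bond order of 0.29 at the transition state and an O6-C2 bond order of 0.37. Counted as progress, C1-C7 stands at 30% of its change in bond order, while O6-C2 stands at 61% of its change in bond order. Against the guess that each would be about midway, making falls short of that mark and breaking lies beyond it. What of the pair as a whole? In the calculation on average the two forming and breaking bonds stand at 45% of their change in bond order. As to where the saddle point lies along the way, the blind forecast that the transition state would be central holds: this is a central transition state.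

There remains the energy, and a sceptic asks what kind of energy and from which point it is counted. The convention is this: unless something else is named, an energy here is a free energy (low modes after Grimme, 1 atm) at ωB97M-V/def2-TZVP on geometries from B3LYP-D3(BJ)/def2-SVP in the gas phase, and a barrier is counted from the minimum at the reactant end of the path. What does the reaction yield from end to end? The computed path has a reaction energy in free energy (low modes after Grimme, 1 atm) between the minima at the two ends of the path at ωB97M-V/def2-TZVP//B3LYP-D3(BJ)/def2-SVP in the gas phase that comes to -13.8 kcal/mol. How high is the climb? On the same geometries the simplest treatment yields a 26.5 kcal/mol barrier in free energy (low modes after Grimme, 1 atm) above the minimum at the reactant end of the path at B3LYP-D3(BJ)/def2-SVP in the gas phase. Under the convention named above, the climb comes out as a 32.3 kcal/mol barrier in free energy (low modes after Grimme, 1 atm) above the minimum at the reactant end of the path at ωB97M-V/def2-TZVP//B3LYP-D3(BJ)/def2-SVP in the gas phase. For this height, the blind forecast of 30.0 kcal/mol for the barrier in free energy (low modes after Grimme, 1 atm) above the minimum at the reactant end of the path at ωB97M-V/def2-TZVP//B3LYP-D3(BJ)/def2-SVP in the gas phase was 2.3 kcal/mol too low.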